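Which bonds change in this step, and how high is its barrier?

Start from the groups on the reacting atoms in the drawing: `C[C@:9]1(CC#N)[CH:8]=[CH:4][O:7]1>>C/[C:9](CC#N)=[CH:8]\[CH:4]=[O:7]`. As drawn, from left to right, this step is a four-electron ring opening of a 2H-oxete. The reactant is a four-membered ring of O7, C4, C8 and C9, with a double bond between C4 and C8. C9 is the ring carbon that carries the substituents: a methyl group and a cyanomethyl group, whose cyano group stands one methylene away from C9. C4 and C8 each carry one hydrogen. O7 is bonded to both C4 and C9. In the step, O7-C9 breaks. C8-C9 rises to a double bond, C4-C8 drops to a single bond, and O7-C4 rises to a double bond. The product is an open-chain unsaturated nitrile and aldehyde, with C4 as the aldehyde carbon, joined through C8 to C9.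

One level serves throughout, B3LYP-D3(BJ)/def2-SVP, and the energies are electronic; the structures are the gas-phase ones throughout, and a solvent model is laid on them in single-point calculations; as its zero a barrier has the reactant at its lowest located minimum. This step has a barrier of 27.5 kcal/mol in the gas phase and one of 26.3 kcal/mol in a conductor-like polarizable continuum model of toluene, a shift of -1.2 kcal/mol with the change of medium. In the class as counted, 318 steps, the shifts centre on a median of -0.9 kcal/mol, with eight of ten inside -1.3 kcal/mol to -0.4 kcal/mol; this step belongs to those counted and lies within that span. Should a further step of the class come up, the barrier in the conductor-like model of toluene is estimated as the one in the gas phase less 0.9 kcal/mol, plus or minus 0.5 kcal/mol, the span's greatest distance from the median; the margin speaks of the shift alone and leaves open whether the continuum model is right; the margin of this class is larger than half of its median shift (0.5 kcal/mol against 0.9 kcal/mol): in eight of ten counted steps the barrier shifts the same way, by -1.3 kcal/mol at one end and -0.4 kcal/mol at the other. This step's barrier by the rule is 27.5 kcal/mol less 0.9 kcal/mol, which is 26.6 kcal/mol, and the calculation in the conductor-like model of toluene has 26.3 kcal/mol; the two lie 0.3 kcal/mol apart, inside the margin; had nothing been taken off, 1.2 kcal/mol would lie between the two.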